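In the reactant `CC(C)[C@H]1[C@H](C)[C@@:1]2(C)[N:4]=[CH:7][C@@H:8]1[N:6]=[N:5]2`, C1 carries a methyl group and C8 a hydrogen; the ring carbon next to C1 carries a second methyl group, and the ring carbon next to C8 carries an isopropyl group. The product side is `CC(C)[C@H]1[C@H](C)[C:1](C)=[N:4][CH:7]=[CH:8]1` plus `[N:6]#[N:5]`. As drawn, from left to right, this step is a retro-Diels-Alder loss of dinitrogen from the bridged adduct of an azine and an alkene or allene.

Reading the left side: C1 and C8 are the bridgeheads, joined through N5 and N6, through N4 and C7, and through the two substituted ring carbons. On the right stand two molecules. Dinitrogen holds N5 and N6 and nothing else. The other product is a single ring of six atoms, one of them nitrogen, with two double bonds in it.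

Two bonds break: C1-N5 and N6-C8. No pair of atoms that is unbonded on the left is bonded on the right. N5-N6, drawn double in the reactant, is drawn triple in dinitrogen. C1-N4 rises to a double bond. C7-N4 drops to a single bond. C8-C7 rises to a double bond. C1 and C8 are both drawn as stereocentres in the reactant; in the ring product each is a double-bonded carbon with no stereo mark.

Each reaction energy is the difference between the separate, relaxed molecules of the two sides: what the product side has, less what the reactant side has; throughout this class one molecule becomes two; geometries, harmonic frequencies and energies are all computed at B3LYP-D3(BJ)/def2-SVP in the gas phase; each species counts as an ideal gas at 1 atm, 298.15 K. This step's reaction energy: -31.8 kcal/mol in electronic energy, -46.9 kcal/mol in free energy; the correction is -15.1 kcal/mol. One molecule ends as two, so vibration has turned into free motion: the entropy term alone comes to -12.9 kcal/mol; the remaining -2.2 kcal/mol of the correction comes from zero-point energy and thermal enthalpy. Taking every class together, over 8,144 computed steps in which one molecule becomes two, none larger than 24 non-hydrogen atoms, the median of the corrections is -15.1 kcal/mol and four in five fall between -17.1 kcal/mol and -13.3 kcal/mol; without a class to go by, the estimate is the electronic reaction energy less 15.1 kcal/mol, give or take 2.0 kcal/mol. That margin comes from the steps counted, most of which lose a small molecule, and does not hold for every class: many steps that split a molecule take off about 18 kcal/mol. Narrowed to this class (538 counted steps) the median correction is -15.3 kcal/mol and four in five fall between -15.8 kcal/mol and -14.9 kcal/mol; the step told here stands inside that range. For a further step of the class: take 15.3 kcal/mol off its electronic reaction energy to obtain the one in free energy; margin 0.5 kcal/mol, as far as that range reaches from the median; a margin here is on the correction alone, not on the reaction energy's own accuracy. On this step the rule by the count of molecules gives -46.9 kcal/mol, which is the computed value to the tenth. The class's rule, worked likewise: -31.8 kcal/mol less 15.3 kcal/mol gives -47.1 kcal/mol, 0.2 kcal/mol from the computed -46.9 kcal/mol, inside the class's margin of 0.5 kcal/mol; here the coarser rule comes nearer.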